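The forecaster thought first of a carbon group shifting from one end of a three-carbon unit to the other. The reactant is `[H]/N=C\C(=C)/C(C)=C\C` and the product is `[H]/N=C\[C@@H](C)C(C)=C=C`; with labels the step reads `[H]/N=[CH:9]\[C:1](=C)/[C:6](C)=[CH:4]\C>>[H]/N=[CH:9]\[C@@H:4](C)[C:6](C)=[C:1]=C`. C9 is the carbon of the imine group. In the reactant it is bonded to C1, which also carries a methylene group, and in the product it is bonded to C4, which carries a methyl group. C9-C4 forms and C1-C9 breaks. C1-C6 rises to a double bond and C6-C4 drops to a single bond. The four reacting atoms C9, C1, C6 and C4 make up a ring of four at the saddle point.

The forecaster reasoned that a shift of this kind should be difficult, because the migrating carbon would have to reach both ends of the three-carbon unit at once. It thought that the imine group could help the migrating carbon carry radical or anionic character, and that the methyl group on the middle carbon could steady the three-carbon unit. The forecaster argued that the reactant is conjugated throughout while the product would give this up for an allene and a lone imine, so the barrier should stay high. Both partial bonds were expected to be long and roughly balanced. The forecaster judged that the breaking bond should be somewhat shorter than the forming one, since the product side was thought to be less stable, but this runs the Hammond postulate backwards: a less stable product points to a later transition state, with the breaking bond the longer one. The transition state as a whole was expected to be central.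

Now to what the calculation gives, geometry to begin with. The saddle point shows 2.09 Å for C9-C4 and 2.07 Å for C1-C9 at the transition state. For what follows, the charges are IAO charges and the bond orders are of Wiberg's kind, in the IAO basis, at B3LYP-D3(BJ)/def2-SVP on the data set's geometries. On how far each bond has changed: C9-C4 has made 34% of its change in bond order at the transition state, and C1-C9 has made 69% of its change in bond order. The two bonds of the three-carbon unit show a C1-C6 bond order of 1.25 and a C6-C4 bond order of 1.21. Over the pair that forms and breaks, on average the two forming and breaking bonds stand at 51% of their change in bond order.

The next question is how high the saddle point stands. Throughout, energies are given in electronic energy at B3LYP-D3/TZVP in the gas phase, unless something else is named, and a barrier is counted from the reactant as the data set optimised it on its own. The energies are the RGD1 data set's own, at B3LYP-D3/TZVP; the set assigned the saddle point to this reaction with a trained classifier and reports no path followed from it at a DFT level; bond orders and charges are ours, at B3LYP-D3(BJ)/def2-SVP on the data set's geometries. The calculation gives a barrier of 87.0 kcal/mol in electronic energy at B3LYP-D3/TZVP in the gas phase (above the reactant as the data set optimised it on its own). Between the two sides it gives a reaction energy in electronic energy at B3LYP-D3/TZVP in the gas phase (between the molecules of the two sides, each as the data set optimised it on its own) that comes to 13.6 kcal/mol. For the way back it gives a 73.4 kcal/mol reverse barrier in electronic energy at B3LYP-D3/TZVP in the gas phase (above the product as the data set optimised it on its own).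

That leaves the verdicts, item by item. On the forming bond: the blind forecast of 2.25 Å for C9-C4 at the transition state was 0.16 Å too long. On the breaking bond: the forecast of 2.15 Å for C1-C9 was 0.08 Å too long, which counts as a hit. On the look of the saddle point: the blind forecast that the transition state would be central holds: the transition state is central. On the height of the climb: the blind forecast of 52.0 kcal/mol for the barrier in electronic energy at B3LYP-D3/TZVP in the gas phase (above the reactant as the data set optimised it on its own) was 35.0 kcal/mol too low.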